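`C1CCC(C[S:5][O:4][CH2:1][C:2]#[CH:3])C1`

C3-S5 has to form in this reaction: `C1CCC(C[S:5][O:4][CH2:1][C:2]#[CH:3])C1>>C1CCC(C[S@:5]([CH:3]=[C:2]=[CH2:1])=[O:4])C1`. In the same step C1-O4 has to break. The step drawn here, read from left to right, is a [2,3]-sigmatropic rearrangement of a propargylic sulfenate to an allenyl sulfoxide. The reactant has one short chain of reacting atoms. Its sulfur, S5, holds two single bonds: one to O4 and one to the methylene carbon of a cyclopentylmethyl group. That group has a saturated ring of five carbons, and its methylene stands between the ring and S5. It carries no label and stays as drawn through the step. O4 is joined by a single bond to C1, a methylene carbon with two hydrogens. C1 is joined by a single bond to C2, and C2 is joined by a triple bond to C3, the terminal alkyne carbon with its one hydrogen. The chain has no substituent on C1, C2 or C3. S5 and C3 are separated in the reactant by O4, C1 and C2, so the new bond has to reach across that chain. At the saddle point C1, C2, C3, O4 and S5 form a ring of five atoms. In the product, C3-S5 is the new bond and C1-O4 is lost. O4 now stands on S5 alone, and O4-S5 rises to a double bond. S5 is a sulfoxide sulfur bearing O4, C3 and the cyclopentylmethyl group, drawn with a defined configuration. C2-C1 rises to a double bond and C3-C2 drops to a double bond, giving an allene with a methylene end at C1 and with C3 holding its hydrogen and S5. Counted from the reactant at its lowest located minimum: electronic energies, gas phase, geometries from B3LYP-D3(BJ)/def2-SVP throughout. From M06-2X/def2-TZVP to ωB97M-V/def2-TZVP this step's barrier goes from 24.6 kcal/mol to 22.7 kcal/mol: by -1.9 kcal/mol. Over 42 steps of the class, computed alike, that change has a median of -1.7 kcal/mol; its middle eight tenths run from -2.4 kcal/mol to -1.3 kcal/mol: this step lies inside that span. Add the class's median to a barrier at M06-2X/def2-TZVP: in eight of ten or more of these steps the sum lay within 0.7 kcal/mol of the barrier at ωB97M-V/def2-TZVP; on a next step of the class allow for as much. For this step too the sum came within the allowance: 22.9 kcal/mol, 0.2 kcal/mol from its barrier at ωB97M-V/def2-TZVP; without the median added the miss is 1.9 kcal/mol; this step is one of the 42 steps counted.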